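`c1[cH:8][c:5]([c:4]([C:7](F)(F)[F:6])cc1)-[c:2]1[n:3]nc2[n:1]1nc(cc2)NC1CC1`
`[cH:15]1ccc[c:14]([c:11]1-[n:13]1[c:10]2[CH2:16]CC[C@H](NC(=O)c3nonc3C)c2c[n:12]1)C(F)(F)F`

The bond that moves is C5-C2 in `c1[cH:8][c:5]([c:4]([C:7](F)(F)[F:6])cc1)-[c:2]1[n:3]nc2[n:1]1nc(cc2)NC1CC1`, compound P, and N13-C11 in `[cH:15]1ccc[c:14]([c:11]1-[n:13]1[c:10]2[CH2:16]CC[C@H](NC(=O)c3nonc3C)c2c[n:12]1)C(F)(F)F`, compound Q, and that is where your question begins: what does it cost each ring pair to swing past its partner? In each the step is the passage of two joined aromatic rings through a common plane. Every figure below has a single origin. The origin of energies and structures is a neural network potential, OrbMol v2.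

The drawings come first. In both, the axis joins a benzene ring to an aromatic azole ring, the benzene ring carries one substituent besides the axis, and the azole is fused to a second ring. The differences begin at the axis atoms. In compound P the bond joins carbon to carbon, and the azole is a triazole fused to a pyridazine ring that bears a cyclopropylamino group. In compound Q the bond joins a benzene carbon to a ring nitrogen, and the azole is a pyrazole fused to a carbon ring; that ring holds an amide nitrogen, which leads through a carbonyl group to a methyl-bearing oxadiazole.

Take compound P now. Around C5-C2 of compound P, C8 bears a hydrogen, C4 bears a trifluoromethyl group, N3 is bare and N1 belongs to a fused ring. In the flat form of compound P C4 lines up with N3, and C8 with N1. C7 is the carbon of the trifluoromethyl group, and F6 is one of its fluorines. At the top of the barrier, where C4 of compound P meets N3, F6···N3 is down to 2.72 Å. The angle between the two ring planes of compound P moves from about 55° through 1° at the top of the barrier to about 55°. A turn about C7-C4 of compound P comes with the motion.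

Turn to compound Q, where the axis ends on nitrogen. Next to the axis of compound Q, C14 bears a trifluoromethyl group, C15 bears a hydrogen, C10 belongs to a fused ring and N12 is bare. Going through the plane brings C10 of compound Q past C15 and N12 past C14. H15 sits on C15, and H16 sits on the ring carbon bonded to C10. Where C10 of compound Q passes C15, H16···H15 closes to 1.87 Å at the top of the barrier. At the top of the barrier the twist about N13-C11 of compound Q comes to 4°; it is about 85° in the starting form and about 90° in the final form.

Now for the energies. The zero is the starting minimum, with gas-phase electronic energy. The calculation finds a 4.0 kcal/mol barrier for compound P and a saddle point 10.7 kcal/mol above the start for compound Q. Each barrier comes from one starting conformer only. Each path runs from a minimum, over the top of its barrier, and on to a second minimum drawn like the first. The end of compound P lies at 0.2 kcal/mol against the start, which counts as level, and end minus start of compound Q comes to 0.2 kcal/mol, and the two count as level. Each molecule has one located saddle point here, and others may exist. Now set the two barriers side by side. Compound P passes over a barrier 6.7 kcal/mol lower than that of compound Q. Keep both drawings in view as you read that gap, with their different azoles and fused rings. These are different molecules, so a gap in barrier need not come from the axis alone. One last word concerns where the energies come from. The potential approximates ωB97M-V in def2-TZVPD.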